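A: Start with the substituents on `CC[C@:9]1(c2ccco2)[CH2:2][C:4](=O)[O:7]1`. C9 carries an ethyl group and a furan ring, attached through the furan carbon next to the furan oxygen, and its other two bonds go to C2 and O7.

B: So C9 has no hydrogen and four different groups: it is a stereocentre. What about its neighbours?

A: C2 is a methylene carbon with two hydrogens, bonded to C9 and C4. C4 is a carbonyl carbon, bonded to C2, to O7 and to its own carbonyl oxygen. O7 links C4 back to C9.

B: That closes a ring of four atoms with the ester group inside it, a beta-lactone. What does the step do to that ring?

A: As drawn, the step is `CC[C@:9]1(c2ccco2)[CH2:2][C:4](=O)[O:7]1>>CC[C:9](c1ccco1)=[O:7].O=[C:4]=[CH2:2]`.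

B: Then C2-C9 breaks and O7-C4 breaks. Those are opposite bonds of the ring. What becomes of the other two?

A: They stay, and each gains an order: C2-C4 rises to a double bond and C9-O7 rises to a double bond.

B: Where do the atoms end up?

A: C9 and O7 become the carbonyl group of the ketone `CC[C:9](=[O:7])c1ccco1`, where C9 is bonded directly to the furan ring and to the ethyl group. C2 and C4 become ketene, `[CH2:2]=[C:4]=O`. C2 keeps its two hydrogens and C4 keeps its carbonyl oxygen.

B: So one molecule gives two, and C9 ends with three neighbours, which removes the stereocentre. No new bond joins atoms that were apart in the lactone.

A: Right, and in the drawn structures the furan ring and the ethyl group come through unchanged.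

B: How high is the saddle point for this cleavage?

A: Each number in a solvent rests on single points at the gas-phase geometries, in electronic energy at B3LYP-D3(BJ)/def2-SVP, and is set against the gas phase; the barrier is counted from the minimum at the reactant end of the path; up to 0.5 kcal/mol counts as about the same.

B: The calculation finds a barrier of 44.5 kcal/mol in the gas phase.

A: Acetonitrile lowers the barrier by 0.7 kcal/mol in the conductor-like model and raises it by 0.1 kcal/mol in SMD: the second counts as about the same as in the gas phase.

B: Toluene lowers the barrier by 0.3 kcal/mol in the conductor-like model and raises it by 0.4 kcal/mol in SMD: both count as about the same as in the gas phase.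

A: Acetonitrile and toluene leave the barrier about where the other does, 0.4 kcal/mol apart, both in the conductor-like model.

B: The charges are IAO charges.

A: The labelled atoms are C9, C2, C4 and O7, the ring atoms of the lactone as drawn: C2-C9 breaks, O7-C4 breaks, C2-C4 rises to a double bond and C9-O7 rises to a double bond.

B: At the transition state the labelled atoms bear 0.15 e more charge, signs aside, than at the reactant end of the path.

A: Of every 100 steps computed alike whose labelled atoms bear over 0.10 e more charge, signs aside, at the transition state, acetonitrile in the conductor-like model lowers the barrier in 64, leaves it about the same in 21 and raises it in 15: this step is one of the 64 with the lower barrier; in SMD acetonitrile leaves this step's barrier about the same. This step's gas-phase barrier is better taken from ωB97M-V/def2-TZVP, which on the same geometries gives 53.0 kcal/mol.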